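`C[Si:1](C)(C)[CH2:6][C:7](C1CC1)=[O:5]>>C[Si:1](C)(C)[O:5][C:7](C1CC1)=[CH2:6]`

`COC(=O)[C:7](=[O:5])[CH2:6][Si:1](C)(C)C>>COC(=O)[C:7]([O:5][Si:1](C)(C)C)=[CH2:6]`

As drawn, from left to right, either reaction is a 1,3-shift of a silyl group from carbon to oxygen.

The single change between the two structures is the group on C7: a cyclopropyl ring in the cyclopropyl member and a methoxycarbonyl group in the methoxycarbonyl member. The rest of the two reactants is identical as drawn. Each reactant is a ketone whose carbonyl carbon C7, double-bonded to O5, is also bonded to the methylene carbon C6, and C6 bears a trimethylsilyl group through the silicon atom Si1. In the cyclopropyl member, C7 is bonded to one carbon of the three-membered ring; in the methoxycarbonyl member, it is bonded directly to the carbonyl carbon of the methyl ester. In both reactions the Si1-O5 bond forms and the Si1-C6 bond breaks. C6-C7 rises to a double bond, and C7-O5 drops to a single bond. C7 belongs to neither the forming nor the breaking bond; it stands next to both C6 and O5, the two atoms that exchange Si1. The products are silyl enol ethers: C7 is bonded to O5, which now bears the trimethylsilyl group, to the terminal methylene carbon C6, and to the varied group.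

The barriers are given in electronic energy, in the gas phase; each structure is the one optimised at B3LYP-D3(BJ)/def2-SVP, whatever the level of its energy; both members' barriers are counted from the reactant at its lowest located minimum; gaps of 1.0 kcal/mol or less are left uncalled.

At M06-2X/def2-TZVP, the cyclopropyl member has a barrier of 31.2 kcal/mol and the methoxycarbonyl member one of 34.7 kcal/mol: the two lie 3.5 kcal/mol apart, and the cyclopropyl member has the lower barrier.

At ωB97M-V/def2-TZVP one finds a barrier of 30.6 kcal/mol for the cyclopropyl member and of 33.9 kcal/mol for the methoxycarbonyl member, a gap of 3.3 kcal/mol with the cyclopropyl member as the lower.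

Between M06-2X/def2-TZVP and ωB97M-V/def2-TZVP the two barriers move by -0.6 kcal/mol (the cyclopropyl member) and -0.8 kcal/mol (the methoxycarbonyl member); the methoxycarbonyl member's barrier less the cyclopropyl member's makes a gap of +3.5 kcal/mol before the change and of +3.3 kcal/mol after, a move of 0.2 kcal/mol.

With 196 pairs of 185 reactions of this class counted, a gap moves by 0.2 kcal/mol in the median where a barrier moves by 0.6 kcal/mol (sizes alone), and by 0.5 kcal/mol or less in eight pairs of ten; of the 126 pairs whose gap is called at M06-2X/def2-TZVP, the order at ωB97M-V/def2-TZVP is the same in 118, the reverse in none and too close to call in 8; this pair is among those counted.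

For a further pair of this class, take the gap at M06-2X/def2-TZVP as the estimate of the gap at ωB97M-V/def2-TZVP, usually to within 0.5 kcal/mol; a single barrier is another matter: its median move, 0.6 kcal/mol, is at least twice the gap's, 0.2 kcal/mol; what is counted is what the change of level does to a pair's gap, not the error of either level.

This pair's own move of the gap, 0.2 kcal/mol, lies within the 0.5 kcal/mol that covers eight cases of ten; the order of the two holds, with the cyclopropyl member the lower at M06-2X/def2-TZVP as at ωB97M-V/def2-TZVP.

How often such an estimate holds was counted on some computed cases of the class; for further cases it may hold less often.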